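Student: When somebody quotes the barrier of this step, which number do they mean?

Tutor: Let us look at the drawing before we touch any energy: `C[C:8]1=[C:5](C(=O)C(F)(F)F)[C@@H:6]2CC[C@H:9]1[C:7]2=[O:2]>>C[C:8]1=[CH:9]CC[CH:6]=[C:5]1C(=O)C(F)(F)F.[C-:7]#[O+:2]`. C7 is a ketone carbon, it carries O2, and it is bonded to C6 and C9. C5 carries the trifluoroacetyl group and is bonded to C6. C8 carries a methyl group and is bonded to C9. C5 and C8 share the double bond of the reactant, and a chain of two methylene groups links C6 to C9. The reactant is thus a bridged bicyclic ketone, and its six-membered ring carrying the one-carbon bridge survives in the product as a plain six-membered ring.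

As drawn, from left to right, this step is a cheletropic loss of carbon monoxide from a cyclic ketone to a diene.

Reading the two sides against each other, C6-C7 and C9-C7 break, C6-C5 rises to a double bond, C8-C9 rises to a double bond, C7-O2 rises to a triple bond, and C5-C8 drops to a single bond. C7 departs with O2 as carbon monoxide.

So your question opens into several. How high is the saddle point of this step? What happens to that height when the kind of energy changes? What happens when the level changes on the same geometries? Where does the step end? One saddle point can be quoted as several numbers, all of them correct, and each has to say what it is.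

What follows is electronic energy at ωB97M-V/def2-TZVP on geometries from B3LYP-D3(BJ)/def2-SVP in the gas phase wherever nothing else is named, with each barrier counted from the reactant at its lowest located minimum. The step has a barrier in electronic energy above the reactant at its lowest located minimum at ωB97M-V/def2-TZVP//B3LYP-D3(BJ)/def2-SVP in the gas phase that comes to 38.3 kcal/mol.

Now walk through the kinds of energy. The next kind gives the step a barrier in electronic energy with zero-point energy above the reactant at its lowest located minimum at ωB97M-V/def2-TZVP//B3LYP-D3(BJ)/def2-SVP in the gas phase that comes to 35.9 kcal/mol. The enthalpy of activation is the difference in enthalpy between the saddle point and the reactant. For this step the calculation finds a barrier in enthalpy above the reactant at its lowest located minimum at ωB97M-V/def2-TZVP//B3LYP-D3(BJ)/def2-SVP in the gas phase that comes to 36.3 kcal/mol. Free energy with harmonic modes brings a barrier in free energy (harmonic, 1 atm) above the reactant at its lowest located minimum at ωB97M-V/def2-TZVP//B3LYP-D3(BJ)/def2-SVP in the gas phase that comes to 35.1 kcal/mol. Treating the low modes after Grimme leads to a barrier in free energy (low modes after Grimme, 1 atm) above the reactant at its lowest located minimum at ωB97M-V/def2-TZVP//B3LYP-D3(BJ)/def2-SVP in the gas phase that comes to 35.5 kcal/mol.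

The standard state is the remaining setting. The harmonic treatment there shows a barrier in free energy (harmonic, 1 M) above the reactant at its lowest located minimum at ωB97M-V/def2-TZVP//B3LYP-D3(BJ)/def2-SVP in the gas phase that comes to 35.1 kcal/mol. The treatment after Grimme shows a barrier in free energy (low modes after Grimme, 1 M) above the reactant at its lowest located minimum at ωB97M-V/def2-TZVP//B3LYP-D3(BJ)/def2-SVP in the gas phase that comes to 35.5 kcal/mol.

Now hold the geometries still and change the level. The barrier in electronic energy above the reactant at its lowest located minimum in the gas phase, always with the saddle point and the minima on both sides as optimised at B3LYP-D3(BJ)/def2-SVP, comes to 35.6 kcal/mol at B3LYP-D3(BJ)/def2-SVP, 40.9 kcal/mol at ωB97X-D/6-311+G(d,p), 43.8 kcal/mol at ωB97X-D/def2-SVP, 40.5 kcal/mol at ωB97X-D/def2-TZVP and 38.3 kcal/mol at ωB97M-V/def2-TZVP. Each of these can also be read as a shift. To begin with, in electronic energy in the gas phase, the change from B3LYP-D3(BJ)/def2-SVP to ωB97X-D/6-311+G(d,p)//B3LYP-D3(BJ)/def2-SVP raises the barrier, counted from the reactant at its lowest located minimum, by 5.3 kcal/mol. Next, in electronic energy in the gas phase, the change from B3LYP-D3(BJ)/def2-SVP to ωB97X-D/def2-SVP//B3LYP-D3(BJ)/def2-SVP raises the barrier, counted from the reactant at its lowest located minimum, by 8.1 kcal/mol. Finally, in electronic energy in the gas phase, the change from B3LYP-D3(BJ)/def2-SVP to ωB97X-D/def2-TZVP//B3LYP-D3(BJ)/def2-SVP raises the barrier, counted from the reactant at its lowest located minimum, by 4.9 kcal/mol.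

That leaves the end of the step, with the diene and carbon monoxide. The step has a reaction energy of 11.6 kcal/mol in electronic energy between the minima at the two ends of the path at B3LYP-D3(BJ)/def2-SVP in the gas phase. It also has a reaction energy of 8.9 kcal/mol in electronic energy between the minima at the two ends of the path at ωB97M-V/def2-TZVP//B3LYP-D3(BJ)/def2-SVP in the gas phase.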